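`C1CC1[C:1]([CH:8]=[CH2:5])=[O:9].C1C[CH:2]=[CH:3]1`

The ring of atoms in which the bonds change has six members at the saddle point: O9, C1, C8, C5, C3 and C2. Its shape is exo. The step as drawn is `C1CC1[C:1]([CH:8]=[CH2:5])=[O:9].C1C[CH:2]=[CH:3]1>>C1CC1[C:1]1=[CH:8][CH2:5][C@H:3]2CC[C@H:2]2[O:9]1`. The step drawn here, read from left to right, is a hetero-Diels-Alder reaction of a heterodiene with an alkene.

Which molecule brings which atoms? The heterodiene `[CH2:5]=[CH:8][C:1](=[O:9])C1CC1` brings O9, C1, C8 and C5. It is a ketone: O9 is its carbonyl oxygen, and the carbonyl carbon C1 carries a cyclopropyl ring beside C8. C8 bears one hydrogen, and C5, the end of the vinyl group, bears two. The alkene `[CH:2]1=[CH:3]CC1` is cyclobutene and brings C2 and C3, joined by the double bond of its four-membered ring. Each of these two carbons bears one hydrogen and one ring methylene.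

Which bonds change? Two bonds form: C5-C3 and O9-C2. C1-O9, C5-C8 and C3-C2 each drop to a single bond, and C8-C1 rises to a double bond.

What is new in the product? The molecule `[CH:8]1=[C:1](C2CC2)[O:9][C@@H:2]2CC[C@@H:3]2[CH2:5]1` holds a six-membered ring with one oxygen in it, fused to the four-membered ring along C3-C2. C2 now bears O9, C3 bears C5, C5 is a ring methylene, and C1 carries its cyclopropyl ring on the new double bond.

Measured from the separated molecules, the two barriers share one level, B3LYP-D3(BJ)/def2-SVP, which also gave geometries and harmonic frequencies; each gas counts as ideal, 1 atm, 298.15 K; in this class two molecules meet at the saddle point. A Gibbs free energy of activation adds to the electronic barrier the changes in zero-point energy, thermal enthalpy and, times minus the temperature, entropy. +14.4 kcal/mol: that is the correction of this step, whose barrier is 14.9 kcal/mol in electronic energy and 29.3 kcal/mol in free energy. The entropy term alone comes to +13.6 kcal/mol: at the saddle point two molecules move as one unit, and free motion has turned into vibration. Over 153 counted steps of the class: a median correction of +14.6 kcal/mol, +13.8 kcal/mol to +15.5 kcal/mol for four in five; this step's correction lies inside that range. On a further step of the class add 14.6 kcal/mol to the electronic barrier and keep a margin of 0.9 kcal/mol: that held in at least four of five counted steps. For this step the sum is 29.5 kcal/mol, the computed barrier 29.3 kcal/mol: a gap of 0.2 kcal/mol, inside the margin.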